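`C[SiH2:1][C:3](c1ccccc1Cl)=[O:9]`

The question is how high the barrier of the step below lies, and which number the phrase "the barrier" stands for. Si1 carries a methyl group and two hydrogens and is bonded to C3; C3 also bears a chlorophenyl ring, with chlorine on the ring carbon next to the one joined to C3, and is double-bonded to O9: `C[SiH2:1][C:3](c1ccccc1Cl)=[O:9]>>C[SiH2:1][O:9][C:3]c1ccccc1Cl`. Si1-O9 forms, Si1-C3 breaks and C3-O9 drops to a single bond, so C3 ends with two bonds.

The step drawn here, read from left to right, is a 1,2-shift of silicon from carbon to oxygen in an acylsilane.

The forecaster reasoned that the new silicon-oxygen bond would be stronger than the old silicon-carbon bond. It argued that the loss of the carbonyl double bond and the divalent carbon would cost more than that bond repays. The oxygen lone pair and the ring were expected to ease this cost on C3 without removing it. The step was therefore expected to be clearly uphill. The saddle point was expected to look like the product, with silicon bridging C3 and O9. The forecaster judged that this bridging would add a further cost and would put the barrier somewhat above the reaction energy.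

A convention comes first: unless the sentence names something else, read every energy as electronic energy at ωB97M-V/def2-TZVP on geometries from B3LYP-D3(BJ)/def2-SVP in the gas phase and every barrier as measured from the reactant at its lowest located minimum. On that convention the calculation gives a barrier of 28.8 kcal/mol at ωB97M-V/def2-TZVP//B3LYP-D3(BJ)/def2-SVP in the gas phase, in electronic energy, above the reactant at its lowest located minimum. The blind forecast of 29.0 kcal/mol for the barrier in electronic energy above the reactant at its lowest located minimum at ωB97M-V/def2-TZVP//B3LYP-D3(BJ)/def2-SVP in the gas phase came out 0.2 kcal/mol too high, which counts as a hit.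

Now the kind of energy. With zero-point energy included, the climb comes to a barrier of 28.0 kcal/mol at ωB97M-V/def2-TZVP//B3LYP-D3(BJ)/def2-SVP in the gas phase, in electronic energy with zero-point energy, above the reactant at its lowest located minimum. The enthalpy of activation is the difference in enthalpy between saddle point and reactant, each enthalpy being the electronic energy plus zero-point energy, thermal energy and the pressure-volume term. For this quantity the calculation has a barrier of 27.7 kcal/mol at ωB97M-V/def2-TZVP//B3LYP-D3(BJ)/def2-SVP in the gas phase, in enthalpy, above the reactant at its lowest located minimum. Free energy brings a barrier of 28.4 kcal/mol at ωB97M-V/def2-TZVP//B3LYP-D3(BJ)/def2-SVP in the gas phase, in free energy (harmonic, 1 atm), above the reactant at its lowest located minimum. A change of standard state gives a barrier of 28.4 kcal/mol at ωB97M-V/def2-TZVP//B3LYP-D3(BJ)/def2-SVP in the gas phase, in free energy (harmonic, 1 M), above the reactant at its lowest located minimum. The treatment of the low modes gives a barrier of 28.3 kcal/mol at ωB97M-V/def2-TZVP//B3LYP-D3(BJ)/def2-SVP in the gas phase, in free energy (low modes after Grimme, 1 atm), above the reactant at its lowest located minimum. With that treatment and the other standard state, the value stands as a barrier of 28.3 kcal/mol at ωB97M-V/def2-TZVP//B3LYP-D3(BJ)/def2-SVP in the gas phase, in free energy (low modes after Grimme, 1 M), above the reactant at its lowest located minimum.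

The geometries stay and the level changes. On the geometries optimised at B3LYP-D3(BJ)/def2-SVP, the saddle point's and those of the minima on both sides, the barrier in electronic energy above the reactant at its lowest located minimum in the gas phase comes to 36.1 kcal/mol at B3LYP-D3(BJ)/def2-SVP, 30.7 kcal/mol at B3LYP/6-31G(d), 35.7 kcal/mol at ωB97X-D/def2-SVP, 30.9 kcal/mol at ωB97X-D/def2-TZVP and 28.8 kcal/mol at ωB97M-V/def2-TZVP. Taken one at a time against the geometry's own level, from B3LYP-D3(BJ)/def2-SVP to B3LYP/6-31G(d)//B3LYP-D3(BJ)/def2-SVP the barrier, counted from the reactant at its lowest located minimum, falls by 5.4 kcal/mol; both barriers are in electronic energy in the gas phase. Next, from B3LYP-D3(BJ)/def2-SVP to ωB97X-D/def2-SVP//B3LYP-D3(BJ)/def2-SVP the barrier, counted from the reactant at its lowest located minimum, moves by 0.4 kcal/mol: the two values count as about the same; both barriers are in electronic energy in the gas phase. Then, from B3LYP-D3(BJ)/def2-SVP to ωB97X-D/def2-TZVP//B3LYP-D3(BJ)/def2-SVP the barrier, counted from the reactant at its lowest located minimum, falls by 5.2 kcal/mol; both barriers are in electronic energy in the gas phase.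

Continuum media come last: the barrier, counted from the reactant at its lowest located minimum, moves by 0.2 kcal/mol on the way from the gas phase into a conductor-like polarizable continuum model of acetonitrile, at B3LYP-D3(BJ)/def2-SVP, in electronic energy: the two values count as about the same. Next, the barrier, counted from the reactant at its lowest located minimum, moves by 0.0 kcal/mol on the way from the gas phase into the SMD (solvation model based on density) continuum model of acetonitrile, at B3LYP-D3(BJ)/def2-SVP, in electronic energy: the two values count as about the same. The other medium supplies a further pair: the barrier, counted from the reactant at its lowest located minimum, moves by 0.1 kcal/mol on the way from the gas phase into a conductor-like polarizable continuum model of toluene, at B3LYP-D3(BJ)/def2-SVP, in electronic energy: the two values count as about the same. Then, the barrier, counted from the reactant at its lowest located minimum, moves by 0.2 kcal/mol on the way from the gas phase into the SMD (solvation model based on density) continuum model of toluene, at B3LYP-D3(BJ)/def2-SVP, in electronic energy: the two values count as about the same.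

What remains is where the step leads. The step has a 33.3 kcal/mol reaction energy at B3LYP-D3(BJ)/def2-SVP in the gas phase, in electronic energy, between the minima at the two ends of the path. It shows a 26.3 kcal/mol reaction energy at ωB97M-V/def2-TZVP//B3LYP-D3(BJ)/def2-SVP in the gas phase, in electronic energy, between the minima at the two ends of the path. It ends on a 26.3 kcal/mol reaction energy at ωB97M-V/def2-TZVP//B3LYP-D3(BJ)/def2-SVP in the gas phase, in electronic energy, between the reactant and the product, each at its lowest located minimum. The blind forecast of 22.0 kcal/mol for the reaction energy in electronic energy between the reactant and the product, each at its lowest located minimum at ωB97M-V/def2-TZVP//B3LYP-D3(BJ)/def2-SVP in the gas phase came out 4.3 kcal/mol too low.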